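`C[SiH:5](C)[CH2:1][C:7](C=O)=[O:4]`

Take nothing on trust; begin with what is drawn. Si5 carries two methyl groups and a hydrogen, and its fourth bond runs to C1, a methylene carbon. Next to C1 stands C7, which holds the carbonyl oxygen O4 and an aldehyde group. The reaction as drawn is `C[SiH:5](C)[CH2:1][C:7](C=O)=[O:4]>>C[SiH:5](C)[O:4][C:7](C=O)=[CH2:1]`. The step drawn here, read from left to right, is a 1,3-shift of a silyl group from carbon to oxygen. What must change? Si5-O4 forms and Si5-C1 breaks, while C7-O4 drops to a single bond and C1-C7 rises to a double bond.

From the structures alone, one would expect both silicon bonds to change in one passage through a single transition state, with no intermediate on the way. The forecaster reasoned that silicon would readily expand its coordination. The forecaster expected O4 to bind Si5 while Si5-C1 was still largely intact, and it expected silicon to release C1 only then. The forecaster thought the transition state should sit roughly midway between the two ends. The forecaster argued, mistakenly, that the aldehyde group on C7 would help delocalize the negative charge building on the carbon framework as silicon left C1; resonance spreads that charge onto O4, but not into the cross-conjugated aldehyde. It expected that supposed help to lower the barrier. It pictured silicon bridged between C1 and O4 in a cyclic transition state, and it expected that ring to cost energy.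

Now the calculation, and its conventions come first: unless something else is named, an energy here is an electronic energy at B3LYP-D3(BJ)/def2-SVP in the gas phase, and a barrier is counted from the minimum at the reactant end of the path. Bond orders are Wiberg bond orders in the IAO basis and charges are IAO charges.

How close does O4 stand to Si5, and how much of Si5-C1 remains? At 2% of the stretch of the path in which the bonds change the electronic energy at B3LYP-D3(BJ)/def2-SVP in the gas phase is 16.2 kcal/mol above the minimum at the reactant end of the path, with Si5-O4 at 2.43 Å (bond order 0.09), Si5-C1 at 1.97 Å (0.78).

How many stages lie between the two ends? The blind forecast that the path would run in one stage holds: the path has a single stage.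

Where on the stretch does the transition state lie? The transition state comes at 47% of the stretch of the path in which the bonds change. The blind forecast that the transition state would be central holds: judged by how far the bond changes have come at the transition state, 51% on average (under 40% early, over 60% late), the transition state is central; the per cent of the stretch says where it lies on the way, which is another measure.

Does Si5-O4 change ahead of Si5-C1, or the reverse? Si5-O4 is half changed at 49% of the stretch of the path in which the bonds change, and Si5-C1 is half changed at 44% of that stretch. On the sequence: the blind forecast that Si5-O4 would change before Si5-C1 along the path stays open: the calculation does not settle it.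

Past the transition state, what is left of Si5-C1, and how short is Si5-O4? At 73% of the stretch of the path in which the bonds change the electronic energy at B3LYP-D3(BJ)/def2-SVP in the gas phase is 25.0 kcal/mol above the minimum at the reactant end of the path, with Si5-O4 at 1.85 Å (bond order 0.58), Si5-C1 at 2.52 Å (0.10). At 73% of that stretch the path is not yet at its end: the energy there lies 35.8 kcal/mol above the minimum at the product end of the path. The step carries a -10.8 kcal/mol reaction energy in electronic energy between the minima at the two ends of the path at B3LYP-D3(BJ)/def2-SVP in the gas phase.

And how high is the pass between the two minima? The calculation gives a 32.6 kcal/mol barrier in electronic energy above the minimum at the reactant end of the path at ωB97M-V/def2-TZVP//B3LYP-D3(BJ)/def2-SVP in the gas phase, and beside it stands a 35.6 kcal/mol barrier in electronic energy above the minimum at the reactant end of the path at B3LYP-D3(BJ)/def2-SVP in the gas phase. The blind forecast of 28.0 kcal/mol for the barrier in electronic energy above the minimum at the reactant end of the path at B3LYP-D3(BJ)/def2-SVP in the gas phase lies 7.6 kcal/mol under the calculated value.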